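Handed only the drawing `O([C@:2](C1N2[C@@H]([C@H](NC(=O)Cc3sccc3)C2=O)SCC=1C#N)([O-:6])[NH2+:4]CCC)CC(F)(F)F.[O:5]=[c:9]1[nH:3]cccc1>>C(#N)C1CS[C@@H]2[C@H](NC(=O)Cc3cccs3)C(=O)N2C=1[C@:2]([OH:6])(OCC(F)(F)F)[NH:4]CCC.c1cc[n:3][c:9](c1)[OH:5]`, the forecaster thought of the pyridone as a bridge across the substrate. It reasoned that the cyclic arrangement should suit the step, with no need for large motion of heavy atoms.

The step is a proton relay through 2-pyridone that turns a zwitterionic tetrahedral adduct into the neutral one.

What can be read off the drawing alone? The substrate carries O6, with its formal negative charge, on C2. The same carbon bears N4, the positively charged nitrogen that holds H4. In the pyridone, H3 sits on the ring nitrogen N3, and O5 is the carbonyl oxygen on C9. Between the two sides, O6-H3 and H4-O5 form, while N4-H4 and N3-H3 break.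

What has to be known about the height of the barrier? The forecaster reasoned that the separated charges of the substrate should be very costly, and that neutralising them should be strongly downhill. It reasoned that almost only light protons should move, and that the barrier should be low. The forecaster assumed that lost zero-point energy would lower the effective barrier further.

And what has to be known about the lengths? The forecaster argued that O6 should be the strongest base present and that N3-H3 should be fairly acidic. It reasoned that H3 should therefore run ahead. The forecaster expected H3 to sit largely on O6 in the transition state, with O6-H3 only slightly beyond a normal hydroxyl bond. It expected the charge then on O5 to pull H4 off N4, with N4-H4 stretched well past its normal length and not broken.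

The neural network potential OrbMol v2 provided energies and structures.

For what comes next, values are gas-phase free energy (298 K, 1 atm, Grimme's treatment of low modes), measured from the minimum on the reactant side, unless noted; at the reactant end the molecules lie together as one complex.

What does the step as a whole amount to? It carries a reaction energy of -1.9 kcal/mol between the minima at either end, with the products together as one complex. At this level, and between these complexes, the step is less downhill than the forecaster expected. And how high is the climb? The calculation reports a barrier that comes to 2.4 kcal/mol. The blind guess of 3.0 kcal/mol for the barrier proved 0.6 kcal/mol too high. The barrier comes from one starting conformer.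

Where does H3 stand at the saddle point? The product has O6-H3 of length 0.99 Å at the path's product end, and the saddle point has an O6-H3 length of 1.14 Å at the saddle point. The forecast of 1.05 Å for O6-H3 came out 0.09 Å too short.

What of the nitrogen that H3 belongs to in the reactant? The reactant shows an N3-H3 length of 1.05 Å at the reactant end of the path, and the optimised saddle point has an N3-H3 length of 1.37 Å at the saddle.

Lengths alone do not say how much bonding is present, so a second measure is needed. Bond orders are of Wiberg's kind, computed with GFN2-xTB. The transition state has O6-H3 with a bond order of 0.52 in the transition state, beside N3-H3 with a bond order of 0.34. The same structure has H4-O5 with a bond order of 0.24, beside N4-H4 with a bond order of 0.64. For the two carbon-oxygen bonds it has C2-O6 with a bond order of 1.12, beside O5-C9 with a bond order of 1.36.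

Now H4. The product has an H4-O5 length of 1.00 Å at the end of the path, and the saddle point has H4-O5 of length 1.42 Å in the transition structure. On the nitrogen side, the reactant has N4-H4 at 1.05 Å in the path's first minimum, and the saddle point has N4-H4 at 1.13 Å at the saddle point. The forecast of 1.20 Å for N4-H4 lay 0.07 Å too long. The potential was built to copy ωB97M-V in def2-TZVPD. The energy of the saddle point was lowered by three tenths of a kcal/mol, to match DFT on related steps.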